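`C=[C:5](C[C:8](N)=[C:6](N)N)[C:3]#N`

Two bonds have to be made, C6-C3 and C8-C5, and one bond, C5-C3, has to be broken. That much can be read off the drawn structures, and it is worth checking before any number is asked for. The reactant is `C=[C:5](C[C:8](N)=[C:6](N)N)[C:3]#N`. In it C5 carries a terminal methylene group, the cyano carbon C3, and a methylene link that leads on to C8. C8 bears one amino group and is drawn with a double bond to C6, which bears two amino groups. The product is `C=[C:5]1C[C@:8]1(N)[C:6](N)(N)[C:3]#N`. There the cyano group stands on C6, and C5, the methylene link and C8 make up a three-membered ring that keeps its methylene group outside the ring. C6-C8 drops to a single bond. So the cyano group moves from one carbon to another while a small ring closes. The four labelled atoms C3, C5, C8 and C6 form a ring of four at the transition state.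

What is open? Where on the path does the transition state lie? Do the bonds change one after the other, and if so, which one goes ahead? How high is the climb?

None of this can be discussed until the terms are fixed. On the counting of bonds, charges are IAO charges and bond orders are Wiberg bond orders in the IAO basis. On the energies, unless something else is named, an energy here is an electronic energy at B3LYP-D3(BJ)/def2-SVP in the gas phase, and a barrier is counted from the minimum at the reactant end of the path.

The place to begin looking is the reactant end of the stretch, and what has to be known there is how the cyano carbon stands between its old partner and its new one. In the calculation, 1% into the stretch of the path in which the bonds change, the electronic energy at B3LYP-D3(BJ)/def2-SVP in the gas phase stands at 19.5 kcal/mol above the minimum at the reactant end of the path; C6-C3 is 2.25 Å long (bond order 0.13), C8-C5 is 2.34 Å long (0.02), C5-C3 is 1.46 Å long (1.06).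

The three bonds each have a record of their own, and the sceptic's next demand is a sequence. For the cyano carbon's new bond against the ring bond, along the path C6-C3 changes before C8-C5. For the two bonds of the cyano carbon, along the path C5-C3 lags behind C6-C3. How is that located on the path? The computed bond orders say that C6-C3 is half changed at 24% of the stretch of the path in which the bonds change, while C5-C3 is half changed at 57% of that stretch. For the ring bond, C8-C5 is half changed at 74% of that stretch.

Next, the top of the path. As for its position, the transition state comes at 64% of that stretch. What to look at there is the state of all three bonds around C3 and C5: 64% into the stretch of the path in which the bonds change, the electronic energy at B3LYP-D3(BJ)/def2-SVP in the gas phase stands at 76.6 kcal/mol above the minimum at the reactant end of the path; C6-C3 is 1.51 Å long (bond order 0.94), C8-C5 is 2.02 Å long (0.30), C5-C3 is 2.01 Å long (0.40). By that measure, judged by how far the bond changes have come, the transition state is late.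

Now the height itself can be named. The path has a barrier in electronic energy above the minimum at the reactant end of the path at B3LYP-D3(BJ)/def2-SVP in the gas phase that comes to 76.6 kcal/mol. Does a second functional on the same geometry give another figure? It returns a barrier in electronic energy above the minimum at the reactant end of the path at ωB97M-V/def2-TZVP//B3LYP-D3(BJ)/def2-SVP in the gas phase that comes to 78.4 kcal/mol.

What remains to be known is where the atoms stand once the changes are done, with the ring bond as the thing to watch: 100% into the stretch of the path in which the bonds change, the electronic energy at B3LYP-D3(BJ)/def2-SVP in the gas phase stands at 51.2 kcal/mol above the minimum at the reactant end of the path; C6-C3 is 1.48 Å long (bond order 0.98), C8-C5 is 1.63 Å long (0.85), C5-C3 is 2.49 Å long (0.03).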